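The question is which bonds change in the step `C[C:7](C#N)=[N+:9]=[N-:2].[CH:8]#[CH:1]>>C[C@:7]1(C#N)[N:9]=[N:2][CH:1]=[CH:8]1` and how high its barrier is.

C7, the carbon of the diazo unit, carries a methyl group and a cyano group, and a double bond joins it to N9. N9 bears the formal plus charge, and a second double bond joins it to the terminal nitrogen N2, which bears the formal minus charge. The other reactant is acetylene: a triple bond joins C8 and C1, and each of these carbons carries one hydrogen and nothing else. The three atoms C7, N9 and N2 stand in a row, so the two ends of that row are the atoms open to attack on the triple bond.

The product as drawn says how they pair up: C7 is joined to C8, and N2 is joined to C1. So C7-C8 forms and N2-C1 forms, and a five-membered ring closes. Counted round as drawn, the ring runs C7, N9, N2, C1, C8 and back to C7. N9 is thus the ring nitrogen on C7, and N2 is the ring nitrogen on C1. C7 now has four single bonds, to the methyl group, the cyano group, N9 and C8, and it is a stereocentre as drawn. C7-N9 drops to a single bond. C8-C1 drops to a double bond, and C8 and C1 each keep their hydrogen. The methyl and cyano groups stay on C7, and the product carries no formal charges. Both C7-C8 and N2-C1 form in the same step, and at the transition state the reacting atoms form a ring of five atoms.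

Each number in a solvent rests on single points at the gas-phase geometries, in electronic energy at B3LYP-D3(BJ)/def2-SVP, and is set against the gas phase; the barrier is counted from the complex of the two partners; up to 0.5 kcal/mol counts as about the same.

In the calculation, the addition of C7 and N2 across C8-C1 has a barrier of 17.4 kcal/mol in the gas phase.

Acetonitrile raises the barrier by 0.5 kcal/mol in the conductor-like model and raises it by 0.2 kcal/mol in SMD: both count as about the same as in the gas phase.

Toluene raises the barrier by 0.3 kcal/mol in the conductor-like model and raises it by 0.2 kcal/mol in SMD: both count as about the same as in the gas phase.

Acetonitrile and toluene leave the barrier about where the other does, 0.2 kcal/mol apart, both in the conductor-like model.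

By charge is meant the IAO charge.

The labelled atoms as drawn are the diazo carbon C7, its two nitrogens N9 and N2, and the two acetylene carbons C8 and C1; at them C7-C8 and N2-C1 form, C7-N9 drops to a single bond, C8-C1 drops to a double bond, and N9-N2 is drawn double on both sides of the arrow.

The labelled atoms bear 0.21 e less charge, whatever its sign, at the transition state than at the reactant end of the path.

Of every 100 steps computed alike whose labelled atoms bear over 0.10 e less charge, signs aside, at the transition state, acetonitrile in the conductor-like model lowers the barrier in 31, leaves it about the same in 35 and raises it in 34: this step is one of the 35 with about the same barrier; in SMD acetonitrile leaves this step's barrier about the same.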